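I start from the drawing: `C[CH:1]=[C:9]=O.COC=[C:2]=[O:4]>>CO/C=[C:2]1\[C@H:1](C)[C:9](=O)[O:4]1`.

The forecaster's first thought was that C1 should attack C2 while O4 would close onto C9.

As drawn, from left to right, this step is a [2+2] cycloaddition of two ketenes to a 4-alkylidene beta-lactone (the diketene type).

Partner A is `C[CH:1]=[C:9]=O`, which bears C1 and C9, and partner B is `COC=[C:2]=[O:4]`, which bears C2 and O4.

I read the structures before anything else. C1 carries a methyl group. C2 is joined to a carbon that bears a methoxy group, and it stays doubly bonded to that carbon in the product. C9 keeps its own carbonyl oxygen. The drawn product holds a four-membered ring. Two bonds form, C1-C2 and C9-O4. C1-C9 drops to a single bond, and C2-O4 drops to a single bond.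

Now the reasoning from the structures alone. The forecaster expected the methyl group to make C1 a better nucleophile. It reasoned that the methoxy group would put extra charge on O4, and that this oxygen would then be a better partner for C9. The forecaster reasoned that both effects would ease the barrier. It also expected costs on the other side: losing pi bonds, bringing two partners into a tight geometry, closing a small ring. The forecaster pictured a transition state with a developed carbon-carbon bond and a carbon-oxygen bond that would still be long. The forecaster concluded that one advanced bond and one barely begun would make the position along the path central.

I leave the forecast there and turn to the calculation. I ask about the motion. The calculation finds a single imaginary frequency of 267i cm-1. C1-C2 makes up 46% of the stretching of the two forming bonds in the imaginary mode, and C9-O4 makes up 54% of the stretching of the two forming bonds in the imaginary mode.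

I take the carbon-carbon bond now. The optimised structure has C1-C2 at 1.71 Å at the transition state. The forecast of 1.90 Å for C1-C2 is 0.19 Å longer than the calculated value. For comparison, the same bond has C1-C2 at 1.51 Å at the product end of the path.

The carbon-oxygen bond comes next. Here I read C9-O4 at 2.49 Å at the transition state. The forecast of 2.50 Å for C9-O4 is 0.01 Å longer than the calculated value and counts as a hit. Its counterpart is C9-O4 at 1.39 Å at the product end of the path.

How far have the bonds come? The charges are IAO charges and the bond orders are of Wiberg's kind, in the IAO basis, at B3LYP-D3(BJ)/def2-SVP. The computed structure carries a C1-C2 bond order of 0.64 at the transition state and a C9-O4 bond order of 0.12. C1-C2 has made 65% of its change in bond order, and C9-O4 has made 12% of its change in bond order. On average the two forming bonds stand at 38% of their change in bond order. The two bonds drawn double in the partners count as well. They stand at a C1-C9 bond order of 1.23 and a C2-O4 bond order of 1.49. Concerning the position along the path, the blind forecast that the transition state would be central does not hold: this is an early transition state.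

I follow the electrons next. Partner A has given up 0.45 e of charge at the transition state, and partner B has taken up 0.45 e of charge at the transition state. On the attacking carbon I see a charge of -0.35 e on C1 at the reactant end of the path beside a charge of -0.20 e on C1 at the transition state. On the oxygen I see a charge of -0.27 e on O4 at the reactant end of the path beside a charge of -0.54 e on O4 at the transition state.

The energies remain. Energies are given in free energy (harmonic, 1 M) at ωB97M-V/def2-TZVP//B3LYP-D3(BJ)/def2-SVP in the gas phase, unless something else is named, and a barrier is counted from the complex of the two partners. I take the overall balance now, and the calculation gives a -28.8 kcal/mol reaction energy in free energy (harmonic, 1 M) between the minima at the two ends of the path at ωB97M-V/def2-TZVP//B3LYP-D3(BJ)/def2-SVP in the gas phase. I commit to the climb as the final number. The computed climb is a barrier in free energy (harmonic, 1 M) above the complex of the two partners at ωB97M-V/def2-TZVP//B3LYP-D3(BJ)/def2-SVP in the gas phase that comes to 20.4 kcal/mol. The blind forecast of 24.0 kcal/mol for the barrier in free energy (harmonic, 1 M) above the complex of the two partners at ωB97M-V/def2-TZVP//B3LYP-D3(BJ)/def2-SVP in the gas phase lies 3.6 kcal/mol over the calculated value.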